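The ring of atoms in which the bonds change at the saddle point of `[CH:7]#[N+:1][NH-:4].COC(=O)[C:2](NC(C)=O)=[CH2:9]>>COC(=O)[C@:2]1(NC(C)=O)[CH:7]=[N:1][NH:4][CH2:9]1` has five members: C7, N1, N4, C9 and C2. C7, N1 and N4 belong to `[CH:7]#[N+:1][NH-:4]`, a chain of three heavy atoms; C2 and C9 belong to `[CH2:9]=[C:2](NC(C)=O)C(=O)OC`. In the chain, C7 carries one hydrogen and a triple bond to N1, N1 bears the formal positive charge, and N4 bears one hydrogen and the formal negative charge. In the alkene, C2 and C9 share the double bond; C9 is a methylene end, and C2 carries the ester group and the acetamido group. The chain offers two ends, C7 and N4, and the double bond offers two ends, C2 and C9. The product `COC(=O)[C@:2]1(NC(C)=O)[CH:7]=[N:1][NH:4][CH2:9]1` shows how they pair: C7 is bonded to C2 and N4 to C9. C7-C2 forms and N4-C9 forms, so two new bonds close the ring in the same step. C7-N1 drops to a double bond, and C2-C9 drops to a single bond. N1-N4 is drawn as a single bond on both sides of the reaction. Read round the product, the five-membered ring runs from C2 to C7, on to N1 by the double bond, then to N4, to C9 and back to C2. The two hydrogens of the chain stay on C7 and on N4, and C9 is a ring methylene. C2 now carries four different groups, the ester group, the acetamido group, C7 and C9, and is the one stereocentre of the product. The formal charges on N1 and N4 are gone in the drawn product, which is neutral.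

Each number in a solvent rests on single points at the gas-phase geometries, in electronic energy at B3LYP-D3(BJ)/def2-SVP, and is set against the gas phase; the barrier is counted from the complex of the two partners; up to 0.5 kcal/mol counts as about the same. The calculation gives the ring closure a barrier of 11.2 kcal/mol in the gas phase. For acetonitrile, the conductor-like model raises the barrier by 1.0 kcal/mol; SMD raises it by 0.9 kcal/mol. For toluene, the conductor-like model raises the barrier by 0.5 kcal/mol; SMD raises it by 0.2 kcal/mol: both count as about the same as in the gas phase. In the conductor-like model the barrier comes out about the same in acetonitrile and in toluene: 0.5 kcal/mol apart. Charges are IAO charges. The labelled atoms are C7, N1, N4, C2 and C9 as drawn in the reaction: C7-C2 and N4-C9 form at them, C7-N1 drops to a double bond, and C2-C9 drops to a single bond. Signs aside, the labelled atoms bear 0.34 e less charge at the transition state than at the reactant end of the path. Of every 100 steps computed alike whose labelled atoms bear over 0.10 e less charge, signs aside, at the transition state, acetonitrile in the conductor-like model lowers the barrier in 30, leaves it about the same in 35 and raises it in 35: this step is one of the 35 with the higher barrier; in SMD acetonitrile raises this step's barrier.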